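Start with the drawing: `COC(=O)c1ccc(N=[C:5]=[N:9]C)cc1.[O:3]=[CH:4][OH:8]>>COC(=O)c1ccc(/N=[C:5](/[NH:9]C)[O:3][CH:4]=[O:8])cc1`. C5 is the central carbon of the carbodiimide and carries double bonds to two nitrogens. N9 bears a methyl group; the other nitrogen bears a benzene ring with a methyl ester group at the opposite ring position. On the acid side, C4 carries one hydrogen, the double-bonded O3, and O8, which holds H8. Partner A is `C[N:9]=[C:5]=Nc1ccc(C(=O)OC)cc1`, which bears C5 and N9, and partner B is `[O:3]=[CH:4][OH:8]`, which bears H8, O3, C4 and O8. As drawn, from left to right, this step is an addition of a carboxylic acid to a carbodiimide over a ring of six, giving the O-acylisourea.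

Reading the two sides against each other: N9-H8 and C5-O3 form, and O8-H8 breaks. N9-C5 drops to a single bond, C4-O8 rises to a double bond, and O3-C4 drops to a single bond. Open points for me: how stretched are the three reacting bonds at the saddle point, how far has each come, and does one of them trail the others? Which partner gives electrons, and what does bending each partner cost?

The optimised transition state has a single imaginary frequency of 648i cm-1. Its reacting atoms show N9-H8 at 1.18 Å and C5-O3 at 2.12 Å and O8-H8 at 1.32 Å at the transition state. For scale, the path supplies O8-H8 at 1.00 Å at the reactant end of the path, N9-H8 at 1.02 Å at the product end of the path and C5-O3 at 1.41 Å. Which motions carry the imaginary mode? O8-H8 makes up 56% of the stretching of the three forming and breaking bonds in the imaginary mode, and C5-O3 makes up 6% of the stretching of the three forming and breaking bonds in the imaginary mode.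

Next, progress. Bond orders are Wiberg bond orders in the IAO basis and charges are IAO charges, at B3LYP-D3(BJ)/def2-SVP. N9-H8 has made 57% of its change in bond order at the transition state, while C5-O3 has made 23% of its change in bond order. O8-H8 has made 58% of its change in bond order. Does one bond trail? Along the path C5-O3 lags behind N9-H8, and along the path O8-H8 and N9-H8 change together. Where does the saddle lie between the two ends? The saddle point is central. Is the path split into stages? Along the path the bonds change in one stage.

On the electron question, partner A has given up 0.21 e of charge at the transition state, and partner B has taken up 0.21 e of charge at the transition state.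

On to energies: here the level is ωB97M-V/def2-TZVP//B3LYP-D3(BJ)/def2-SVP in the gas phase, energies are told in electronic energy and a barrier is measured from the complex of the two partners, save where something else is named. For the bending cost, the electronic distortion energy of partner B at B3LYP-D3(BJ)/def2-SVP in the gas phase, 36.4 kcal/mol, is larger than that of partner A, 16.2 kcal/mol. The distorted partners meet with an electronic interaction energy of -50.9 kcal/mol between the two distorted partners at the transition state at B3LYP-D3(BJ)/def2-SVP in the gas phase.

How high is the climb? The calculation gives a barrier of 17.6 kcal/mol at ωB97M-V/def2-TZVP//B3LYP-D3(BJ)/def2-SVP in the gas phase, in electronic energy, above the complex of the two partners. Where does the step end? Its end point comes with a reaction energy of -9.5 kcal/mol at ωB97M-V/def2-TZVP//B3LYP-D3(BJ)/def2-SVP in the gas phase, in electronic energy, between the minima at the two ends of the path.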